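`c1coc([S@@:7]([S:9][CH3:8])=[O:1])c1`

The bonds to be made and broken are these: H8-O1 forms, while H8-C8 and S9-S7 break, in `c1coc([S@@:7]([S:9][CH3:8])=[O:1])c1>>[CH2:8]=[S:9].c1coc([S:7][OH:1])c1`. The step drawn here, read from left to right, is a syn elimination of a thiosulfinate over five centres, giving a thiocarbonyl compound and a sulfenic acid.

The drawing already says a good deal. In the reactant `[CH3:8][S:9][S@@:7](=[O:1])c1ccco1`, S7 is joined to the furan ring, to O1 and to S9, and S9 is joined in turn to the methyl carbon C8, which carries H8 and two further hydrogens. H8 therefore has to pass from C8 to O1, and H8, C8, S9, S7 and O1 are the five centres. C8-S9 rises to a double bond in `[CH2:8]=[S:9]`, the thiocarbonyl compound, while S7-O1 drops to a single bond. S7 keeps O1 and the ring in `[OH:1][S:7]c1ccco1`, the sulfenic acid, where O1 is a hydroxyl oxygen bearing the former H8. The furan ring, five-membered with one oxygen, appears unchanged on both sides.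

The drawing leaves open the height of the path, the place of its transition state and the timing of the three bonds, and these are taken up in turn as the path is followed from the reactant end to the product end. To turn from the drawing to the calculation, the level is B3LYP-D3(BJ)/def2-SVP in the gas phase and the energies are given in electronic energy, unless something else is named; a barrier is counted from the minimum at the reactant end of the path. Further, bond orders are Wiberg bond orders in the IAO basis and charges are IAO charges. As for the course of the step, the path runs in one stage.

The atoms to watch are H8, O1, C8, S9 and S7: at 1% of the stretch of the path in which the bonds change the electronic energy at B3LYP-D3(BJ)/def2-SVP in the gas phase is 1.7 kcal/mol above the minimum at the reactant end of the path, with H8-O1 at 2.00 Å (bond order 0.05), H8-C8 at 1.11 Å (0.90), S9-S7 at 2.30 Å (0.68).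

How much energy does the passage of H8 from C8 to O1, with the loss of S9-S7, cost at its highest point? The calculation gives a barrier in electronic energy above the minimum at the reactant end of the path at B3LYP-D3(BJ)/def2-SVP in the gas phase that comes to 17.6 kcal/mol, and beside it stands a barrier in electronic energy above the minimum at the reactant end of the path at ωB97M-V/def2-TZVP//B3LYP-D3(BJ)/def2-SVP in the gas phase that comes to 29.5 kcal/mol.

Where on the path does the transition state lie? The transition state comes at 58% of the stretch of the path in which the bonds change. In terms of the bonds themselves, judged by how far the bond changes have come at the transition state, 58% on average (under 40% early, over 60% late), the transition state is central; the per cent of the stretch says where it lies on the way, which is another measure.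

Do H8-C8 and H8-O1 change together or one after the other? Along the path H8-C8 and H8-O1 change together.

How far has each of the three bonds come at the transition state? H8-O1, H8-C8 and S9-S7 are about equally far along at the transition state.

Beyond the transition state, attention returns to H8 and to S9-S7, and at 98% of the stretch of the path in which the bonds change the electronic energy at B3LYP-D3(BJ)/def2-SVP in the gas phase is 12.6 kcal/mol above the minimum at the reactant end of the path, with H8-O1 at 1.00 Å (bond order 0.77), H8-C8 at 1.92 Å (0.09), S9-S7 at 2.85 Å (0.16). The step as a whole comes out with a reaction energy of 12.1 kcal/mol in electronic energy between the minima at the two ends of the path at B3LYP-D3(BJ)/def2-SVP in the gas phase. Oxidised sulfur needs a larger basis than def2-SVP. B3LYP-D3(BJ)/def2-SVP puts this step's reaction energy too low: on the same geometries ωB97M-V/def2-TZVP gives +21.9 kcal/mol.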